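The forecaster thought first of a four-centre insertion, with the small imine pushing itself into the amidine's single bond to its methylamino nitrogen. Before retelling the rest, I want the drawn structures straight. Partner A is `[CH2:2]=[NH:4]`, which bears C2 and N4, and partner B is `[H]/N=[C:6](\[NH:7]C)C(=O)O`, which bears C6 and N7. In the product `[H]/N=[C:6](\[NH:4][CH2:2][NH:7]C)C(=O)O` the methylene carbon sits between the two nitrogens. Read off the drawing, C2-N7 forms, N4-C6 forms and N7-C6 breaks. C2-N4, drawn double in the imine, drops to a single bond. The reacting atoms are C2, N4, C6 and N7, and at the saddle point they make a ring of four atoms.

Now the reasoning from structures alone. The forecaster reasoned that C6 should be the electrophilic centre, since it carries an imine nitrogen and a carboxylic acid group that it judged to be withdrawing. It reasoned that N4 with its lone pair should be the nucleophile, so that the approach of N4 to C6 would run in front of the other changes. The forecaster argued that the lone pair on N7 is shared with the amidine, so that parting N7 from C6 would be costly and would come behind. From this it expected the new bond to C6 to be quite short at the saddle point, and it expected the old bond to C6 to be only partly stretched. On the energy, the forecaster assumed that trading a pi bond and a sigma bond for two sigma bonds should be somewhere between neutral and favourable, and it concluded that the saddle point would be central. For the barrier, the forecaster pictured poor overlap in a small ring with no proton relay to help, and it expected a high cost.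

On to the calculation, geometry first. The optimised saddle point has N4-C6 at 2.30 Å at the transition state, against N4-C6 at 1.37 Å at the product end of the path. For this distance, the blind forecast of 1.85 Å for N4-C6 at the transition state came out 0.45 Å too short. The bond that has to go starts with N7-C6 at 1.37 Å at the reactant end of the path, and the saddle point shows N7-C6 at 1.51 Å at the transition state. The forecast of 1.75 Å for N7-C6 came out 0.24 Å too long. The remaining contact, from the methylene carbon to the methylamino nitrogen, comes out with C2-N7 at 1.63 Å, to be set beside C2-N7 at 1.44 Å at the product end of the path.

Next question for my notes: how far has each bond come? A convention is needed here: by bond order is meant the Wiberg bond order in the IAO basis, by charge the IAO charge, at B3LYP-D3(BJ)/def2-SVP. In these terms C2-N7 stands at 70% of its change in bond order at the transition state, while N4-C6 stands at 15% of its change in bond order. For the breaking bond, N7-C6 stands at 27% of its change in bond order. The sequence on the way through is worth writing down: along the path C2-N7 changes before N4-C6, and along the path N4-C6 and N7-C6 change together. The blind forecast that the approach of N4 to C6 would run in front of the other changes does not hold. The imine's own bond is found with a bond order of 1.24 for C2-N4 at the transition state. Charge moves between the two molecules as well: partner A has taken up 0.26 e of charge at the transition state. On N4 the calculation has a charge of -0.40 e on N4 at the reactant end of the path and a charge of -0.68 e on N4 at the transition state. Averaged over the ring, the three forming and breaking bonds have made 38% of their change in bond order on average. Where the saddle point lies on the path: the blind forecast that the transition state would be central does not hold: this is an early transition state.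

Finally the energies, and the convention goes in before them: energies are given in electronic energy at ωB97M-V/def2-TZVP//B3LYP-D3(BJ)/def2-SVP in the gas phase, unless something else is named, and a barrier is counted from the complex of the two partners. From end to end the step comes with a -21.5 kcal/mol reaction energy in electronic energy between the minima at the two ends of the path at ωB97M-V/def2-TZVP//B3LYP-D3(BJ)/def2-SVP in the gas phase. The climb to the four-membered saddle point is computed as a barrier of 44.9 kcal/mol in electronic energy above the complex of the two partners at ωB97M-V/def2-TZVP//B3LYP-D3(BJ)/def2-SVP in the gas phase. Against that number, the blind forecast of 33.0 kcal/mol for the barrier in electronic energy above the complex of the two partners at ωB97M-V/def2-TZVP//B3LYP-D3(BJ)/def2-SVP in the gas phase came out 11.9 kcal/mol too low.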